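What does the step `[CH:4]#[N+:6][NH-:3].C/[CH:2]=[CH:5]\CO>>C[C@H:2]1[CH:4]=[N:6][NH:3][C@H:5]1CO` build, and between which atoms?

In the nitrile imine, C4 carries one hydrogen and is joined by a triple bond to N6, which bears the positive charge; N3 carries one hydrogen and bears the negative charge. In the alkene, drawn cis, C2 carries a methyl group and C5 a hydroxymethyl group, and each of these two carbons also has one hydrogen. As drawn, from left to right, this step is a 1,3-dipolar cycloaddition of a nitrile imine to an alkene.

The two molecules on the left become one neutral molecule on the right, with a five-membered ring of C2, C4, N6, N3 and C5. Two bonds form: C4-C2 and N3-C5. C2-C5 drops to a single bond. C4-N6 is drawn triple on the left and double on the right. The formal charges on N6 and N3 are gone from the product. C2 and C5 are drawn there as stereocentres.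

Each reaction energy is taken between the separate, relaxed molecules of the two sides; the energies are electronic, in the gas phase; the geometries come from B3LYP-D3(BJ)/def2-SVP and stay the same at both levels. At B3LYP-D3(BJ)/def2-SVP this step's reaction energy is -65.9 kcal/mol; at ωB97M-V/def2-TZVP it is -71.0 kcal/mol; the shift is -5.1 kcal/mol. Over 323 counted steps of this class, the median shift is -5.1 kcal/mol, with eight of ten between -6.4 kcal/mol and -2.9 kcal/mol; among those counted, this step lies inside that span. Given a further step of the class, its reaction energy at B3LYP-D3(BJ)/def2-SVP less 5.1 kcal/mol stands for the one at ωB97M-V/def2-TZVP, give or take 2.2 kcal/mol, that span's farthest reach from its median; the margin is on the shift between the two levels alone, not on how accurate either level is. Worked on this step, -65.9 kcal/mol less 5.1 kcal/mol makes -71.0 kcal/mol: the value at ωB97M-V/def2-TZVP, to the tenth.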